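Take the reaction as drawn for the dimethylcarbamoyl member: `FC(F)(F)/[CH:1]=[CH:3]/[CH:6]=[CH2:4].CN(C)C(=O)C[CH:5]=[O:7]>>CN(C)C(=O)C[C@H:5]1[CH2:4][CH:6]=[CH:3][C@@H:1](C(F)(F)F)[O:7]1`. Which groups sit on the reacting atoms? The diene `[CH2:4]=[CH:6]/[CH:3]=[CH:1]/C(F)(F)F` has its trifluoromethyl group on C1 and a methylene end at C4. The aldehyde `CN(C)C(=O)C[CH:5]=[O:7]` brings C5 and O7, and C5 carries a methylene carbon that bears the dimethylcarbamoyl group. Two bonds form, C4-C5 and C1-O7, and you can count six atoms in the ring of the drawn product. C5-O7, C1-C3 and C4-C6 drop to single bonds and C6-C3 rises to a double bond.

Now make the one change: replace that aldehyde with `[O:7]=[CH:5]Cc1cccc(F)c1`, and you have the 3-fluorophenyl member. Where does the change sit? The varied group stands on the carbon next to C5, and it is bonded to no reacting atom itself.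

What would you expect from the structures alone? The forecaster reasoned that both groups would act through induction, through dipoles and through contact with the diene. It thought that the fluorophenyl ring would gain a small stabilisation from that contact. The forecaster argued that the dimethylcarbamoyl group would make C5 more electrophilic. It expected that group's dipole to align with the charge separation in the transition state. The forecaster concluded that these effects would outweigh the aryl contact, so the dimethylcarbamoyl member should have the lower barrier. The difference should be small, with the group one carbon removed from the reacting centre.

What follows is electronic energy at ωB97M-V/def2-TZVP on geometries from B3LYP-D3(BJ)/def2-SVP in the gas phase, with each barrier counted from the separated molecules, wherever nothing else is named. The blind forecast that the dimethylcarbamoyl member would have the lower barrier holds: the barrier in electronic energy above the separated molecules at ωB97M-V/def2-TZVP//B3LYP-D3(BJ)/def2-SVP in the gas phase for the 3-fluorophenyl member, 25.2 kcal/mol, is higher than that for the dimethylcarbamoyl member, 23.5 kcal/mol. Concerning the size of the gap, the blind forecast of 1.5 kcal/mol for the gap by which the dimethylcarbamoyl member would lie below the other, both barriers taken in electronic energy above the separated molecules at ωB97M-V/def2-TZVP//B3LYP-D3(BJ)/def2-SVP in the gas phase, came out 0.2 kcal/mol too small, which counts as a hit. Read from one member to the other, the barrier in electronic energy above the separated molecules at ωB97M-V/def2-TZVP//B3LYP-D3(BJ)/def2-SVP in the gas phase of the 3-fluorophenyl member lies 1.7 kcal/mol above that of the dimethylcarbamoyl member.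

Now open up the two transition states. Bond orders are Wiberg bond orders in the IAO basis and charges are IAO charges, at B3LYP-D3(BJ)/def2-SVP. The varied group hangs one carbon away from C5. The bond to ask about next is C4-C5, then C1-O7, and then the charges on the atoms they join. What do you find at the saddle points? The two members are about the same in the C4-C5 distance, the C1-O7 distance, the charge on C4, the charge on C1, the charge on C5 and the charge on O7, all at the transition state.

How do the two new bonds stand within one member? Here you can look at the dimethylcarbamoyl case, where C4-C5 is further along than C1-O7 at the transition state of the dimethylcarbamoyl member. And where on the path do the saddle points lie? The transition state is central in both members.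

Where does the step end? The reaction energy in electronic energy between the separate, relaxed molecules of the two sides at ωB97M-V/def2-TZVP//B3LYP-D3(BJ)/def2-SVP in the gas phase for the dimethylcarbamoyl member, -29.5 kcal/mol, and that for the 3-fluorophenyl member, -28.9 kcal/mol, are about the same.

For your last look, put the barriers side by side once more: the barrier in electronic energy above the separated molecules at B3LYP-D3(BJ)/def2-SVP in the gas phase for the dimethylcarbamoyl member, 15.9 kcal/mol, is lower than that for the 3-fluorophenyl member, 17.9 kcal/mol.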